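Let us begin with what the forecaster had in front of it: the two structures, the bonds that change, the level, the medium and what was asked, and not one number from the calculation. So we put on the board exactly what it saw: `CC[C:8]#[N+:6][CH2-:2].C[C:3]#[C:5]c1cccc(F)c1>>CC[C:8]1=[N:6][CH2:2][C:3](C)=[C:5]1c1cccc(F)c1`.

As drawn, from left to right, this step is a 1,3-dipolar cycloaddition of a nitrile ylide to an alkyne.

Partner A is `[CH2-:2][N+:6]#[C:8]CC`, which bears C2, N6 and C8, and partner B is `C[C:3]#[C:5]c1cccc(F)c1`, which bears C3 and C5.

Let us read the drawing slowly. In partner A, C2 is a methylene end with a formal negative charge, N6 has a formal positive charge, and C8 bears the ethyl group. In partner B, C3 bears the methyl group and C5 bears the fluorophenyl ring. Two bonds form, C8-C5 and C2-C3. C5-C3 is drawn as a triple bond in partner B and as a double bond in the product, and N6-C8 likewise goes from a triple bond in partner A to a double bond. The product holds a five-membered ring.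

We write the forecast on the left of the board before any number appears. The forecaster reasoned that partner A is a very electron-rich dipole and that partner B is an ordinary, unactivated acceptor. It reasoned that the filled orbital of partner A would govern the interaction and, probably mistakenly, that it would be concentrated on C2; in such a nitrile ylide that orbital is usually taken to be largest on the nitrile carbon, C8. On the forecaster's premise, C2 should lead the attack at C3. The forecaster expected C2-C3 to be considerably shorter than C8-C5 at the transition state. C8-C5 should only be beginning to form while partner A bends. The forecaster judged partner A to be high in energy and very reactive, and it judged the step to be strongly exothermic. It expected an early transition state, with both partners close to their own geometries. The forecaster reasoned that an alkyne with no strong electron-withdrawing group should give a barrier typical of a dipole-controlled addition.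

Now we move to the right of the board and look at the optimised saddle point. The path runs in one stage, and the saddle point carries a single imaginary frequency of 313i cm-1.

What do the two forming bonds look like there? The optimised structure has C8-C5 measuring 2.47 Å at the transition state. The forecast of 2.60 Å for C8-C5 turned out 0.13 Å too long, which counts as a hit. On the methyl-bearing carbon, the structure has C2-C3 measuring 2.47 Å. The forecast of 2.20 Å for C2-C3 turned out 0.27 Å too short. Side by side, C8-C5 at the transition state, 2.47 Å, and C2-C3, 2.47 Å, are about the same. For comparison, the finished ring has C8-C5 measuring 1.49 Å at the product end of the path and C2-C3 measuring 1.51 Å.

Next we look at the motion that carries the system across the saddle. In that motion, of the stretching of the two forming bonds in the imaginary mode, C2-C3 makes up 75%.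

Let us turn to the bonding itself, where bond orders are Wiberg bond orders in the IAO basis, at B3LYP-D3(BJ)/def2-SVP. For the forming bonds, the calculation has C8-C5 with a bond order of 0.16 at the transition state and C2-C3 with a bond order of 0.22. Inside the partners we find C5-C3 with a bond order of 2.53 and C2-N6 with a bond order of 1.41. In terms of progress, C8-C5 has made 15% of its change in bond order, and C2-C3 has made 21% of its change in bond order. Averaged over the pair, the two forming bonds have made 18% of their change in bond order on average, and the structure has a synchronicity of 0.84 at the transition state.

Where on the path does that put us? The blind forecast that the transition state would be early holds: the saddle point is early.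

We still have the orbitals of the two partners to write down. Across the pair, the gap from the HOMO of partner B to the LUMO of partner A at B3LYP-D3(BJ)/def2-SVP, 6.3 eV, is larger than the gap from the HOMO of partner A to the LUMO of partner B at B3LYP-D3(BJ)/def2-SVP, 4.2 eV.

Energies come next, and the level is ωB97M-V/def2-TZVP//B3LYP-D3(BJ)/def2-SVP in the gas phase, the energies are given in free energy (low modes after Grimme, 1 M) and a barrier is counted from the complex of the two partners, unless something else is named. For the whole step, the computed value is a reaction energy of -82.6 kcal/mol at ωB97M-V/def2-TZVP//B3LYP-D3(BJ)/def2-SVP in the gas phase, in free energy (low modes after Grimme, 1 M), between the minima at the two ends of the path.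

How high is the climb? We can take it apart into distortion and interaction: the 11.3 kcal/mol of electronic energy to distort partner A, the 7.1 kcal/mol of electronic energy to distort partner B and the electronic interaction energy of -12.6 kcal/mol between them add up to the barrier of 5.8 kcal/mol in electronic energy above the separated molecules at B3LYP-D3(BJ)/def2-SVP in the gas phase.

Last on the board, the calculation gives a 14.7 kcal/mol barrier at ωB97M-V/def2-TZVP//B3LYP-D3(BJ)/def2-SVP in the gas phase, in free energy (low modes after Grimme, 1 M), above the complex of the two partners. The blind forecast of 16.0 kcal/mol for the barrier in free energy (low modes after Grimme, 1 M) above the complex of the two partners at ωB97M-V/def2-TZVP//B3LYP-D3(BJ)/def2-SVP in the gas phase turned out 1.3 kcal/mol too high, which counts as a hit.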